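What barrier does this amine face in attacking the fluorobenzyl bromide, and how close can a forecast from the structures alone come?

Let us begin with what the forecaster could see. It could see the drawn structures and the list of bonds that change, and it could see no number of the calculation. The step looks like this: `c1cccc2nc(N3CC[N:9](CCC)CCC3)n(c21)CCOCC.[CH2:3](c1ccc(F)cc1)[Br:8]>>CCC[N@@+:9]1([CH2:3]c2ccc(F)cc2)CCCN(c2nc3ccccc3n2CCOCC)CC1.[Br-:8]`. The step is a halide displacement at carbon by a tertiary amine. N9 is the ring nitrogen that carries the propyl group, and C3 is the methylene carbon between the fluorinated benzene ring and Br8. N9-C3 forms and C3-Br8 breaks. The reactants are two neutral molecules; the products are a cation with its positive charge on N9 and a bromide anion.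

From these structures the forecaster reasoned that two neutral partners would have to separate charge at a cost in energy. It expected only the attraction between the incipient ions to offset that cost. The forecaster judged bromide a good leaving group and the trialkyl amine a strong nucleophile. It thought the benzene ring should stabilise the partly cationic carbon C3 in the transition state. The forecaster argued that the three carbon arms on N9 would work against the attack. It judged that these effects would combine into one figure for the barrier.

For the geometry, the forecaster expected the benzylic carbon to allow a transition state with both bonds long. It expected N9-C3 to be clearly longer than in the product. It expected C3-Br8 to be stretched well beyond its length in the reactant because substantial ionisation should be needed before the ions could stabilise each other.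

Now to the calculation. The neural network potential OrbMol v2 yielded both energies and geometries. The zero is the two partners' complex, in gas-phase electronic energy, unless noted.

Take the height of the climb. The step has a 24.9 kcal/mol barrier. The blind guess of 17.0 kcal/mol for the barrier lies 7.9 kcal/mol under the calculated value. The barrier comes from one initial conformer.

Next come the charges and the bonds at the transition state. GFN2-xTB gave the Wiberg bond orders and the charges. The substrate has given up charge at the transition state, and the fluorobenzyl bromide has taken up charge at the saddle point. The two changing bonds show a bond order of 0.31 for N9-C3 at the saddle point and a bond order of 0.48 for C3-Br8.

For the lengths, the product has an N9-C3 distance of 1.53 Å at the path's end. The saddle point has N9-C3 at 2.06 Å at the transition state. The guess of 2.10 Å for N9-C3 is 0.04 Å longer than the calculated value.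

On the side of the leaving bromide, the reactant has C3-Br8 at 1.96 Å at the reactant end of the path. The optimised structure of the saddle point has C3-Br8 measuring 2.55 Å in the transition structure. The forecast of 2.50 Å for C3-Br8 is 0.05 Å shorter than the calculated value. The potential aims to copy ωB97M-V in def2-TZVPD.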